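`C/[N+:3]([CH2-:8])=[CH:5]/C#N.N#CC[CH:6]=[CH2:7]`

In `[CH2-:8]/[N+:3](C)=[CH:5]\C#N` a methyl group sits on N3, a cyano group sits on C5, and C8 is a methylene end. That molecule is common to both reactions. C5-C6 and C8-C7 form, and C7 is the methylene end of each alkene. The one thing that differs stands on C6: a cyanomethyl group in `[CH2:7]=[CH:6]CC#N`, a methyl group in `C=CC`. The group sits directly on an atom that gains a bond, and in the cyanomethyl member its cyano group stands one methylene carbon away from that atom. Both reactions pass through an exo transition state.

What can be said from this alone, with no energy in hand? The forecaster reasoned that the ylide would donate electron density into the alkene. It argued that the barrier should fall as the alkene became more electron-poor. The forecaster thought that a methyl group would donate weakly and make its alkene a slightly sluggish partner. The forecaster expected the cyano group to withdraw inductively through the methylene carbon and to lower the accepting orbital of the alkene. It concluded that the cyanomethyl member would have the lower barrier and that the saturated carbon on C6 would limit the gap.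

Unless something else is named, an energy here is an electronic energy at ωB97M-V/def2-TZVP on geometries from B3LYP-D3(BJ)/def2-SVP in the gas phase, and a barrier is counted from the separated molecules. The blind forecast that the cyanomethyl member would have the lower barrier holds: the barrier in electronic energy above the separated molecules at ωB97M-V/def2-TZVP//B3LYP-D3(BJ)/def2-SVP in the gas phase for the methyl member, 3.4 kcal/mol, is higher than that for the cyanomethyl member, 1.1 kcal/mol. On the size of the gap, the blind forecast of 1.5 kcal/mol for the gap by which the cyanomethyl member would lie below the other, both barriers taken in electronic energy above the separated molecules at ωB97M-V/def2-TZVP//B3LYP-D3(BJ)/def2-SVP in the gas phase, came out 0.8 kcal/mol too small, which counts as a hit.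

What does the change on C6 do, read from one member to the other? In the calculation, the barrier in electronic energy above the separated molecules at ωB97M-V/def2-TZVP//B3LYP-D3(BJ)/def2-SVP in the gas phase of the cyanomethyl member lies 2.3 kcal/mol below that of the methyl member.

A difference in energy leaves open what happens at the atoms. That question needs a definition of its own: by bond order is meant the Wiberg bond order in the IAO basis, at B3LYP-D3(BJ)/def2-SVP. C5-C6 ends on the atom that carries the group. The next question is how far that bond has come in each member, then how far C8-C7 has come, and how evenly the two move. The two members are about the same in the mean share of their change in bond order that the two forming bonds have made, the share of its change in bond order that C5-C6 has made, the share of its change in bond order that C8-C7 has made and the synchronicity, all at the transition state.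

And where do the two transition states stand between the reactants and the product? The transition state is early in both members.

How does each step end, once `CN1CC[C@H](CC#N)[C@@H]1C#N` and `C[C@H]1CCN(C)[C@H]1C#N` stand as products? The reaction energy in electronic energy between the separate, relaxed molecules of the two sides at ωB97M-V/def2-TZVP//B3LYP-D3(BJ)/def2-SVP in the gas phase for the methyl member, -62.6 kcal/mol, is higher than that for the cyanomethyl member, -64.7 kcal/mol.

One question is left: does the comparison of the barriers hang on the level used? The barrier in electronic energy above the separated molecules at B3LYP-D3(BJ)/def2-SVP in the gas phase for the cyanomethyl member, -2.3 kcal/mol, is lower than that for the methyl member, -0.1 kcal/mol.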